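Student: How does the hydrogen on sulfur in this thiol reach the end oxygen of the carbonyl oxide, and how high is the way there?

Tutor: Begin with the bonds that have to be made and broken in `C[C:5](C)=[O+:9][O-:3].CC(=O)C1([SH:1])CC1>>CC(=O)C1([S:1][C:5](C)(C)[O:9][OH:3])CC1`: C5-S1 forms, O3-H1 forms, and S1-H1 breaks. Now read the two partners. In `C[C:5](C)=[O+:9][O-:3]`, C5 carries two methyl groups and a double bond to O9. O9 bears the plus sign and is joined to O3, which bears the minus sign. The other partner is `CC(=O)C1([SH:1])CC1`. Its ring has three carbons, and one of them bears the ketone side chain. S1 is bonded to that same ring carbon and to H1. The ketone side chain and the ring keep all their bonds as drawn.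

The step drawn here, read from left to right, is an addition of the S-H bond of a single thiol molecule across a carbonyl oxide, computed in the gas phase.

On the right of the arrow stands `CC(=O)C1([S:1][C:5](C)(C)[O:9][OH:3])CC1`. There C5 holds S1, the two methyl groups and O9, while O9 is joined to O3, and O3 now carries the former H1. C5-O9 drops to a single bond. H1 has moved from S1 to O3, and C5 has taken up S1. What is open concerns the path between those two drawings.

To talk about the bonds along that path, note that by bond order is meant the Wiberg bond order in the IAO basis, by charge the IAO charge. Unless something else is named, barriers are counted from the complex of the two partners and given in electronic energy, in the gas phase, at B3LYP-D3(BJ)/def2-SVP.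

Look at S1, H1 and O3. In the calculation, at 2% of the stretch of the path in which the bonds change, the electronic energy at B3LYP-D3(BJ)/def2-SVP in the gas phase is 5.6 kcal/mol above the complex of the two partners, with C5-S1 at 2.99 Å (bond order 0.07), O3-H1 at 1.75 Å (0.12), S1-H1 at 1.39 Å (0.85).

Where does the transition state lie? The transition state lies at 26% of the stretch of the path in which the bonds change.

How high does it stand? The calculation gives a barrier of 7.5 kcal/mol in electronic energy above the complex of the two partners at B3LYP-D3(BJ)/def2-SVP in the gas phase. Beside it stands a barrier of 9.2 kcal/mol in electronic energy above the complex of the two partners at ωB97M-V/def2-TZVP//B3LYP-D3(BJ)/def2-SVP in the gas phase.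

How far have C5-S1, O3-H1 and S1-H1 come at that saddle point? At the transition state the three forming and breaking bonds stand, on average, at 27% of their change in bond order; under 40% counts as early and over 60% as late, so it is early; the per cent of the stretch measures something else, the place on the way.

Do O3-H1 and S1-H1 change one after the other, or side by side? Along the path O3-H1 and S1-H1 change together.

Where on the stretch does each bond reach the midpoint of its change? O3-H1 reaches half of its change at 30% of the stretch of the path in which the bonds change, S1-H1 reaches half of its change at 30% of that stretch, and C5-S1 reaches half of its change at 38% of that stretch.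

The path has a single stage.

Now look at C5, S1 and H1 once more. On the computed path, at 99% of the stretch of the path in which the bonds change, the electronic energy at B3LYP-D3(BJ)/def2-SVP in the gas phase is 17.8 kcal/mol below the complex of the two partners, with C5-S1 at 2.01 Å (bond order 0.85), O3-H1 at 0.99 Å (0.79), S1-H1 at 2.23 Å (0.09). The path goes on beyond the point at 99% of that stretch: the energy there is still 8.1 kcal/mol above the minimum at the product end of the path. The step as drawn comes to a reaction energy of -25.9 kcal/mol in electronic energy between the minima at the two ends of the path at B3LYP-D3(BJ)/def2-SVP in the gas phase.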